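`C[CH:1](C)/[C:9](N)=[N:2]\[OH:4]`

Notes to self on this fragmentation. C1 is a secondary carbon with two methyl groups, an isopropyl group in all, and it sits on C9. C9 also carries an amino group and is double-bonded to N2. N2 carries the hydroxyl oxygen O4, so N2 stands between C9 and O4. The reaction as drawn: `C[CH:1](C)/[C:9](N)=[N:2]\[OH:4]>>C[CH:1](C)[OH:4].N[C:9]#[N:2]`.

Three bonds are marked forms or breaks. C1-C9 breaks, O4-N2 breaks and C1-O4 forms. C9-N2 goes from a double bond to a triple bond as drawn. The isopropyl group ends up on O4, while C9 keeps its amino group and N2. The reacting atoms C1, C9, N2 and O4 make a ring of four atoms at the transition state.

The forecaster reasoned that C1 must bridge from C9 across N2 to O4. The forecaster judged the barrier from two things: a cyclic array with poor overlap and a strong driving force. The forecaster expected C1-C9 to change earlier than C1-O4 because a secondary carbon at C1 should tolerate partial positive charge. C9 would pick up triple-bond character and would push electron density toward N2, and that should weaken O4-N2. The forecaster pictured a central transition state with the old bond largely broken and the new one barely formed. The forecaster expected a path in two stages because bond breaking and bond making should be decoupled: first C1-C9 and O4-N2 would loosen, then C1-O4 would close.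

Conventions for these notes: energies are given in electronic energy at B3LYP-D3(BJ)/def2-SVP in the gas phase, unless something else is named, and a barrier is counted from the minimum at the reactant end of the path. Charges are IAO charges and bond orders are Wiberg bond orders in the IAO basis.

Now along the path. Watch C1-C9 and O4-N2 here: at 25% of the stretch of the path in which the bonds change the electronic energy at B3LYP-D3(BJ)/def2-SVP in the gas phase is 77.2 kcal/mol above the minimum at the reactant end of the path, with C1-O4 at 2.34 Å (bond order 0.08), C1-C9 at 2.26 Å (0.66), O4-N2 at 1.41 Å (0.97).

Where does the transition state lie? The transition state lies at 55% of the stretch of the path in which the bonds change. The blind forecast that the transition state would be central does not hold: judged by how far the bond changes have come at the transition state, 38% on average (under 40% early, over 60% late), the transition state is early; the per cent of the stretch says where it lies on the way, which is another measure. Bond by bond at that point: C1-C9 is further along than C1-O4 at the transition state, and C1-O4 is further along than O4-N2 at the transition state.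

How high is it? The calculation gives a barrier of 99.5 kcal/mol in electronic energy above the minimum at the reactant end of the path at ωB97M-V/def2-TZVP//B3LYP-D3(BJ)/def2-SVP in the gas phase. Beside that stands a barrier of 94.8 kcal/mol in electronic energy above the minimum at the reactant end of the path at B3LYP-D3(BJ)/def2-SVP in the gas phase. The blind forecast of 52.0 kcal/mol for the barrier in electronic energy above the minimum at the reactant end of the path at B3LYP-D3(BJ)/def2-SVP in the gas phase lies 42.8 kcal/mol under the calculated value.

In which order do the bonds change? C1-C9 is half changed at 41% of the stretch of the path in which the bonds change. C1-O4 is half changed at 62% of that stretch. O4-N2 is half changed at 79% of that stretch. So the forecast that O4-N2 would loosen before C1-O4 closed does not hold. Along the path C1-C9 changes before O4-N2. As for the sequence of C1-C9 and C1-O4, the blind forecast that C1-C9 would change before C1-O4 along the path holds: along the path C1-C9 changes before C1-O4. The forecast that the path would run in two stages does not hold: along the path the bonds change in one stage.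

Back to O4-N2 and C1-O4 for one more look: at 99% of the stretch of the path in which the bonds change the electronic energy at B3LYP-D3(BJ)/def2-SVP in the gas phase is 47.2 kcal/mol above the minimum at the reactant end of the path, with C1-O4 at 1.44 Å (bond order 0.95), C1-C9 at 2.86 Å (0.01), O4-N2 at 1.98 Å (0.15).

The point at 99% of that stretch is not the path's end: its energy stands 60.9 kcal/mol above the minimum at the product end of the path. The step has a reaction energy of -13.7 kcal/mol in electronic energy between the minima at the two ends of the path at B3LYP-D3(BJ)/def2-SVP in the gas phase.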